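At the reactant end of the path, before any bond has started to change, there is one molecule, and the step as drawn runs `C[C:1]1=[C:3](c2ccc(F)cc2)[O:8][C:9](=[O:10])[C:2]1=[O:6]>>C[C:1]([C:3](c1ccc(F)cc1)=[O:8])=[C:2]=[O:6].[C-:9]#[O+:10]`. The step drawn here, read from left to right, is a loss of carbon monoxide from a furan-2,3-dione to an alpha-oxoketene.

What is the starting molecule? It is `C[C:1]1=[C:3](c2ccc(F)cc2)[O:8][C:9](=[O:10])[C:2]1=[O:6]`, a five-membered ring of C1, C2, C3, O8 and C9. C1 and C3 are joined by the ring's carbon-carbon double bond. O8 is the one oxygen in the ring, and it links C3 to C9. C9 carries O10 outside the ring as a carbonyl oxygen, and C2 carries O6 in the same way. These two carbonyl carbons are bonded to each other, through C9-C2, and C2 closes the ring by its bond to C1.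

What sits on these atoms? C1 bears a methyl group. C3 bears a para-fluorophenyl group, with the fluorine on the phenyl carbon opposite the point of attachment, and C3 is also the ring carbon bonded to O8. C2 and C9 bear no carbon group outside the ring: each has its carbonyl oxygen and its two ring neighbours. The ring itself carries no hydrogen atom.

What stands at the other end? Two molecules stand there, `C[C:1]([C:3](c1ccc(F)cc1)=[O:8])=[C:2]=[O:6]` and `[C-:9]#[O+:10]`. The ketene holds C1, C2, C3, O6 and O8 in an open chain. C2 is its central ketene carbon, doubly bonded to C1 and to O6. C1 still bears the methyl group and is bonded to C3, now a ketone carbon that holds O8 and the para-fluorophenyl group. Carbon monoxide holds C9 and O10.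

Which bonds break? O8-C9 breaks and C9-C2 breaks, and these two are the bonds that tie C9 into the ring. C9 keeps O10 as its one partner. No bond forms between atoms that were apart in the reactant.

What becomes of the bonds that remain? O8-C3 rises to a double bond. C2-C1 rises to a double bond. C1-C3 drops to a single bond. C9-O10 rises to a triple bond. C2-O6 is drawn as a double bond on both sides of the arrow.

A bond's progress is the share made of its change in Wiberg bond order from end to end of the path; the energies, electronic, in the gas phase, at B3LYP-D3(BJ)/def2-SVP, count from the minimum at the reactant end of the path. This step's barrier is 35.8 kcal/mol and its reaction energy +25.5 kcal/mol. At the saddle point O8-C9 measures 2.13 Å (bond order 0.21) and C9-C2 measures 2.15 Å (bond order 0.30).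

At the saddle point the two breaking bonds have come 73% of their way on the mean; its class, 158 steps computed alike, has a median of 69%, with eight of ten from 65% to 74%: this step lies at the upper edge of that span, within a point of its end. Cut in two at their median reaction energy, +18.8 kcal/mol, these steps part so: the less uphill half has its saddle points at a median of 67%, the other half at 72%: in this class the bonds have come less far at the saddle points of the less uphill steps; this step is of the more uphill half. Beside two other classes computed alike, from the most downhill on, each with its median reaction energy and the median of how far the bonds have come at its saddle points: a 1,3-dipolar cycloaddition of an azomethine ylide to an alkyne, 123 steps: -67.2 kcal/mol, 21%; a 1,3-dipolar cycloaddition of a sulfine (a thiocarbonyl oxide) to an alkene, 299 steps: -30.6 kcal/mol, 37%; this step's class, 158 steps: +18.8 kcal/mol, 69%.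

Of every 100 steps of this step's class 78 have the bond in O8-C9's place further along at the saddle point, 0 the one in C9-C2's place, and in 22 the two are level or no call can be made; for this step no call can be made. On a next step of this step's class allow for 5 points to either side of the class's median: eight of ten or more of its steps lie within that; less far the less uphill that next step is. B3LYP-D3(BJ)/def2-SVP puts this step's reaction energy too high: on the same geometries ωB97M-V/def2-TZVP gives +17.2 kcal/mol. At ωB97M-V/def2-TZVP the median reaction energy for this step's class would be about +12 kcal/mol in place of +18.8 kcal/mol. At ωB97M-V/def2-TZVP the median reaction energy for the 1,3-dipolar cycloaddition of a sulfine to an alkene would be about -27 kcal/mol in place of -30.6 kcal/mol.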